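Question: how many numbers can stand for the barrier of one saddle point in the ring closure below, and what does each of them count?

The step as drawn is `C[C:3]#[N+:6][N-:7][C:4](c1ccc(Br)cc1)=[CH2:2]>>C[C:3]1=[N:6][N:7]=[C:4](c2ccc(Br)cc2)[CH2:2]1`. On the left, C3 carries a methyl group and is drawn triple-bonded to N6, which bears the formal positive charge. N7 bears the formal negative charge and is joined to C4. C4 carries a bromophenyl group and the methylene end C2, drawn double-bonded to it. The new bond is C3-C2, which joins the carbon bearing the methyl group to the methylene end. C4-C2 drops to a single bond, N7-C4 rises to a double bond, and C3-N6 is drawn double on the right. The drawn product has a ring of five atoms, three of them carbon and two nitrogen.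

The step drawn here, read from left to right, is a 1,5-electrocyclisation of an N-vinyl nitrile imine.

Four questions stay open. How high is the barrier? From which point is it counted? How much does the number move with the level of theory and the medium? Where does the step lead?

For the energies, what follows is electronic energy at ωB97M-V/def2-TZVP on geometries from B3LYP-D3(BJ)/def2-SVP in the gas phase wherever nothing else is named, with each barrier counted from the reactant at its lowest located minimum. The ring closure has a 14.1 kcal/mol barrier in electronic energy above the reactant at its lowest located minimum at ωB97M-V/def2-TZVP//B3LYP-D3(BJ)/def2-SVP in the gas phase.

This single molecule offers a second starting point, the end of the path itself. The count from there yields a 14.1 kcal/mol barrier in electronic energy above the minimum at the reactant end of the path at ωB97M-V/def2-TZVP//B3LYP-D3(BJ)/def2-SVP in the gas phase.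

The level of theory is the next variable. With the saddle point and the minima on both sides kept as optimised at B3LYP-D3(BJ)/def2-SVP, the barrier in electronic energy above the reactant at its lowest located minimum in the gas phase comes to 17.1 kcal/mol at B3LYP-D3(BJ)/def2-SVP, 15.8 kcal/mol at B3LYP-D3(BJ)/def2-TZVP, 18.1 kcal/mol at M06-2X/def2-TZVP, 17.1 kcal/mol at PBE0-D3(BJ)/def2-SVP and 14.1 kcal/mol at ωB97M-V/def2-TZVP.

Each of these can be set beside the level on which the geometries were optimised. Taking them one at a time, set against B3LYP-D3(BJ)/def2-SVP, B3LYP-D3(BJ)/def2-TZVP//B3LYP-D3(BJ)/def2-SVP lowers the barrier, counted from the reactant at its lowest located minimum, by 1.3 kcal/mol, both in electronic energy in the gas phase. For the second pairing, set against B3LYP-D3(BJ)/def2-SVP, M06-2X/def2-TZVP//B3LYP-D3(BJ)/def2-SVP moves the barrier, counted from the reactant at its lowest located minimum, by 1.0 kcal/mol, which counts as about the same, both in electronic energy in the gas phase. For the third pairing, set against B3LYP-D3(BJ)/def2-SVP, PBE0-D3(BJ)/def2-SVP//B3LYP-D3(BJ)/def2-SVP moves the barrier, counted from the reactant at its lowest located minimum, by 0.0 kcal/mol, which counts as about the same, both in electronic energy in the gas phase.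

The medium comes last, and one solvent enters through two continuum models. Going from the gas phase to a conductor-like polarizable continuum model of acetonitrile at B3LYP-D3(BJ)/def2-SVP, in electronic energy, moves the barrier, counted from the reactant at its lowest located minimum, by 0.3 kcal/mol, which counts as about the same, and going from the gas phase to the SMD (solvation model based on density) continuum model of acetonitrile at B3LYP-D3(BJ)/def2-SVP, in electronic energy, moves the barrier, counted from the reactant at its lowest located minimum, by 0.2 kcal/mol, which counts as about the same. For the second solvent, going from the gas phase to a conductor-like polarizable continuum model of toluene at B3LYP-D3(BJ)/def2-SVP, in electronic energy, moves the barrier, counted from the reactant at its lowest located minimum, by 0.1 kcal/mol, which counts as about the same, and going from the gas phase to the SMD (solvation model based on density) continuum model of toluene at B3LYP-D3(BJ)/def2-SVP, in electronic energy, moves the barrier, counted from the reactant at its lowest located minimum, by 0.4 kcal/mol, which counts as about the same.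

What remains is where the step leads. The ring closure has a reaction energy in electronic energy between the minima at the two ends of the path at ωB97M-V/def2-TZVP//B3LYP-D3(BJ)/def2-SVP in the gas phase that comes to -51.7 kcal/mol. It also carries a reaction energy in electronic energy between the minima at the two ends of the path at B3LYP-D3(BJ)/def2-SVP in the gas phase that comes to -41.3 kcal/mol.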